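`COC(OC)/[CH:9]=[CH:4]/[CH2:3][N+:8](C)(C)[O-:1]>>COC(OC)[C@@H:9]([CH:4]=[CH2:3])[O:1][N:8](C)C`

`C[N+:8](C)([O-:1])[CH2:3]/[CH:4]=[CH:9]/C1CC1>>C[N:8](C)[O:1][C@@H:9](C1CC1)[CH:4]=[CH2:3]`

As drawn, from left to right, either reaction is a [2,3]-Meisenheimer rearrangement of an allylic amine oxide.

The one change between the two structures is the group on C9: the dimethoxymethyl member has a carbon bearing two methoxy groups and a hydrogen there, and the cyclopropyl member has a cyclopropyl ring, joined through one ring carbon. That ring has three carbons. Everything else is shared. Each reactant is neutral overall but has formal charges: N8 is positive and O1, bonded to it, is negative. N8 also carries two methyl groups and is bonded to C3, the methylene end of an allyl chain. C3 is bonded to C4, and C4 is double-bonded to C9. In both reactions, C9-O1 forms and C3-N8 breaks. Along the chain, C9-C4 drops to a single bond and C4-C3 rises to a double bond. O1 stays bonded to N8. The varied group therefore stands directly on an atom that gains a bond: C9, the carbon that takes up O1. Each product has no formal charges. Its N8 still carries the two methyl groups and is joined through O1 to C9. C9 bears a hydrogen, the varied group and a vinyl group made of C4 and C3, with C3 as the terminal methylene.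

The numbers compared are electronic energies in the gas phase; a gap is called only where it is larger than 1.0 kcal/mol; the zero of both barriers is the reactant at its lowest located minimum; the geometries come from B3LYP-D3(BJ)/def2-SVP for both levels.

The dimethoxymethyl member's barrier stands at 9.5 kcal/mol and the cyclopropyl member's at 9.9 kcal/mol at B3LYP-D3(BJ)/def2-SVP: the two lie 0.4 kcal/mol apart, too close to call.

The dimethoxymethyl member comes to a barrier of 18.8 kcal/mol at ωB97M-V/def2-TZVP, the cyclopropyl member to one of 20.1 kcal/mol: the dimethoxymethyl member has the lower barrier, by 1.3 kcal/mol.

From B3LYP-D3(BJ)/def2-SVP to ωB97M-V/def2-TZVP the dimethoxymethyl member's barrier moves by +9.3 kcal/mol and the cyclopropyl member's by +10.2 kcal/mol; with its sign, as the cyclopropyl member's barrier less the dimethoxymethyl member's, the gap reads +0.4 kcal/mol and then +1.3 kcal/mol: a move of 0.9 kcal/mol.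

Taking the counted pairs of the class together, 128 pairs of 81 reactions, the same change of level moves a barrier by 11.0 kcal/mol in the median and a pair's gap by 1.1 kcal/mol, sizes without sign; eight of ten gaps move by 1.8 kcal/mol or less; taken over the 64 pairs whose gap is called at B3LYP-D3(BJ)/def2-SVP: the same order at ωB97M-V/def2-TZVP in 54, the other order in none, too close to call in 10; the class's count takes in this pair too.

When a further pair of the class is taken up, the gap at ωB97M-V/def2-TZVP is estimated as the gap at B3LYP-D3(BJ)/def2-SVP, plus or minus 1.8 kcal/mol in eight cases of ten; a barrier by itself moves by 11.0 kcal/mol in the median, at least twice as far as a gap (1.1 kcal/mol); these numbers are on the change of level alone, not on how true either level is.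

This pair's gap moves by 0.9 kcal/mol, within the allowance of 1.8 kcal/mol; at B3LYP-D3(BJ)/def2-SVP the two are too close to call; at ωB97M-V/def2-TZVP the dimethoxymethyl member has the lower barrier.

How often such an estimate holds was counted on some computed cases of the class; for further cases it may hold less often.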